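`C1CC[S:9]CC1.C[CH:7](C)[F:2]`

The sulfide `C1CC[S:9]CC1` is a saturated six-membered ring with one sulfur atom in it. That sulfur, S9, is flanked by two methylene groups, and C7 of the partner `C[CH:7](C)[F:2]` carries two methyl groups, one hydrogen and F2. The step as drawn is `C1CC[S:9]CC1.C[CH:7](C)[F:2]>>C[CH:7](C)[S+:9]1CCCCC1.[F-:2]`. The step drawn here, read from left to right, is a bimolecular alkylation of a sulfide by an alkyl halide to a sulfonium salt. S9-C7 forms and C7-F2 breaks. The sulfonium cation `C[CH:7](C)[S+:9]1CCCCC1` keeps the ring, and S9 in it carries a formal positive charge and three bonds to carbon, while F2 leaves as the anion `[F-]`.

The forecaster pictured S9 attacking C7 from the side opposite F2. From the structures one would expect fluoride to be a very poor leaving group, and the two methyl groups on C7 should raise the barrier further. The sulfur should be a moderate nucleophile, and its flexible ring should offer no special assistance. A polar medium should ease the separation of charge, but that separation would still cost energy, so the transition state should be late. The forecaster thought that fluorine would hold on tightly, so S9-C7 should change before C7-F2. The path should run in a single stage, since a discrete secondary carbocation would not survive next to the sulfur.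

Now to the path itself. The level is B3LYP-D3(BJ)/ma-def2-SVP (with p functions on hydrogen) in a conductor-like polarizable continuum model of acetonitrile and the energies are given in electronic energy, unless something else is named; a barrier is counted from the complex of the two partners; the geometries were optimised in that medium too. For the bonds, bond orders are Wiberg bond orders in the IAO basis. The atoms to watch on the climb are S9, C7 and F2: at 26% of the stretch of the path in which the bonds change the electronic energy at B3LYP-D3(BJ)/ma-def2-SVP (with p functions on hydrogen) in a conductor-like polarizable continuum model of acetonitrile is 24.9 kcal/mol above the complex of the two partners, with S9-C7 at 2.74 Å (bond order 0.13), C7-F2 at 1.83 Å (0.53).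

Where does the transition state lie? The transition state lies at 54% of the stretch of the path in which the bonds change. Attention goes to the bonds at C7: at 54% of the stretch of the path in which the bonds change the electronic energy at B3LYP-D3(BJ)/ma-def2-SVP (with p functions on hydrogen) in a conductor-like polarizable continuum model of acetonitrile is 31.4 kcal/mol above the complex of the two partners, with S9-C7 at 2.48 Å (bond order 0.40), C7-F2 at 2.14 Å (0.24).

How high is the barrier? The calculation gives a barrier in electronic energy above the complex of the two partners at ωB97M-V/def2-TZVP//B3LYP-D3(BJ)/ma-def2-SVP (with p functions on hydrogen) in a conductor-like polarizable continuum model of acetonitrile that comes to 40.1 kcal/mol. Beside it stands a barrier in electronic energy above the complex of the two partners at B3LYP-D3(BJ)/ma-def2-SVP (with p functions on hydrogen) in a conductor-like polarizable continuum model of acetonitrile that comes to 31.4 kcal/mol. The blind forecast of 35.0 kcal/mol for the barrier in electronic energy above the complex of the two partners at B3LYP-D3(BJ)/ma-def2-SVP (with p functions on hydrogen) in a conductor-like polarizable continuum model of acetonitrile lies 3.6 kcal/mol over the calculated value.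

On the place of this saddle point, the blind forecast that the transition state would be late does not hold: judged by how far the bond changes have come at the transition state, 59% on average (under 40% early, over 60% late), the transition state is central; the per cent of the stretch says where it lies on the way, which is another measure.

Do S9-C7 and C7-F2 change together or one after the other? The blind forecast that S9-C7 would change before C7-F2 along the path does not hold: along the path S9-C7 lags behind C7-F2. C7-F2 is half changed at 36% of the stretch of the path in which the bonds change, and S9-C7 is half changed at 59% of that stretch.

How many stages does the path run through? The blind forecast that the path would run in one stage holds: the path has a single stage.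

At 54% of the stretch of the path in which the bonds change the path is not yet at its end: the energy there lies 20.4 kcal/mol above the minimum at the product end of the path. Computed for this step is an 11.0 kcal/mol reaction energy in electronic energy between the minima at the two ends of the path at B3LYP-D3(BJ)/ma-def2-SVP (with p functions on hydrogen) in a conductor-like polarizable continuum model of acetonitrile.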